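Let us begin with what the forecaster could see: the structures, the bonds that change, the level and the medium. It could see no number from the calculation. We put the same drawing on the board: `[c:2]1(OC)ccc(-n2c3c(cnc(-c4c(cc(F)cc4)C)c3)nc2)[n:4][cH:1]1.[CH3:5]>>c1(cc(ccc1-c1cc2c(cn1)ncn2C1C=C[C:2](OC)[C@@H:1]([N:4]=1)[CH3:5])F)C`. What happens here is an attack of a small carbon radical on a ring carbon of a six-membered aromatic ring. C2 carries the methoxy group. C1 bears a hydrogen and stands between C2 and N4. C5 is the methyl carbon. The bond that forms is C1-C5, and C2-C1 and N4-C1 each drop to a single bond.

Now we go through the forecaster's reasoning on the board. The forecaster reasoned from methyl addition to a simple benzene ring. It reasoned that the attack here would cost the ring its aromatic character. The forecaster expected the ring nitrogen to lower the barrier slightly, since a mildly nucleophilic radical should favour an electron-poor ring. It argued that the developing spin could rest on the nitrogen. The fused azole-type substituent should withdraw further electron density. The forecaster expected the methoxy group to give some lone-pair stabilisation and to disfavour a nucleophilic radical through its donation. It judged that these effects would nearly cancel. The forecaster concluded that an exothermic step with this barrier should have an early transition state. It expected a long C1-C5 at that point.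

Now we turn to the calculation. OrbMol v2 (a neural network potential) yielded both geometries and energies. From here on, the scale is gas-phase electronic energy, from the separate molecules. For the energy of the whole step we have a -23.9 kcal/mol reaction energy between the separated, relaxed molecules of the two sides. For the height of the transition state, the computation gives a barrier of 5.5 kcal/mol. The blind guess of 7.0 kcal/mol for the barrier lies 1.5 kcal/mol over the calculated value. The path was followed from a single starting conformer.

Let us look at the geometry around C1. The two ring bonds there begin with C2-C1 at 1.40 Å at the reactant end and N4-C1 measuring 1.32 Å at the start of the path. Beside them on the board we write C2-C1 measuring 1.42 Å at the transition state and N4-C1 measuring 1.34 Å at the saddle. Then come C2-C1 measuring 1.50 Å at the product end of the path and N4-C1 measuring 1.45 Å at the path's product end. For the new bond itself, the computed structures have C1-C5 of length 1.54 Å at the path's product end and C1-C5 measuring 2.22 Å at the saddle. The forecast of 2.29 Å for C1-C5 is 0.07 Å longer than the calculated value. The potential imitates ωB97M-V with def2-TZVPD. The energy of the separated reactants was raised by four tenths of a kcal/mol, a correction fitted to DFT on related steps.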